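A: Here is the step as drawn: `CC(=O)OCC/[C:5]([CH2:3]COC(C)=O)=[O+:2]/[O-:9]>>CC(=O)OCC/[C:5](=[CH:3]/COC(C)=O)[O:2][OH:9]`. Start on the left at C5. It carries O2, drawn with a formal positive charge, and O2 in turn carries O9, drawn with a formal negative charge.

B: And the carbons on C5?

A: Two chains, alike as drawn. Each is two carbons long and ends in the oxygen of an acetate ester. C3 belongs to one of them and stands directly on C5; it bears H3, a second hydrogen and a methylene group.

B: Do the ester groups take part in the drawn change?

A: Their atoms carry no labels, and they look the same on both sides.

B: Then trace the link from C3 to O9.

A: C3 to C5, C5 to O2, O2 to O9: three bonds, four heavy atoms.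

B: What differs on the right?

A: The former H3 sits on O9, so H3-O9 forms and H3-C3 breaks. C3-C5 rises to a double bond, and C5-O2 drops to a single bond. O9 stays on O2, and the formal charges are gone.

B: What is the step called?

A: As drawn, from left to right, this step is a 1,4-shift of a hydrogen from the syn alkyl group of a carbonyl oxide to its end oxygen.

B: Before we follow it, what are the conventions for the numbers?

A: Unless something else is named, an energy here is an electronic energy at B3LYP-D3(BJ)/def2-SVP in the gas phase and a barrier is counted from the minimum at the reactant end of the path. As for the bonds, the bond orders are of Wiberg's kind, in the IAO basis.

B: Where does the transition state lie?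

A: 44% of the stretch of the path in which the bonds change lies before the transition state. Look at H3 and its two partners, C3 and O9: the point at 44% of the stretch of the path in which the bonds change has an electronic energy at B3LYP-D3(BJ)/def2-SVP in the gas phase of 17.3 kcal/mol above the minimum at the reactant end of the path, with 1.33 Å for H3-O9 (bond order 0.40), 1.38 Å for H3-C3 (0.46). The two forming and breaking bonds have made 48% of their change in bond order at the transition state, on average: by that measure (under 40% early, over 60% late) it is central; where it lies on the way, in per cent of the stretch, is another measure.

B: How high is the barrier?

A: The calculation gives a barrier of 17.3 kcal/mol at B3LYP-D3(BJ)/def2-SVP in the gas phase, in electronic energy, above the minimum at the reactant end of the path, beside a barrier of 16.8 kcal/mol at ωB97M-V/def2-TZVP//B3LYP-D3(BJ)/def2-SVP in the gas phase, in electronic energy, above the minimum at the reactant end of the path.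

B: Stay with H3 and follow the path on.

A: Along the path the bonds change in one stage. Then turn to H3-O9 and H3-C3 again: the point at 75% of the stretch of the path in which the bonds change has an electronic energy at B3LYP-D3(BJ)/def2-SVP in the gas phase of 6.6 kcal/mol above the minimum at the reactant end of the path, with 1.01 Å for H3-O9 (bond order 0.73), 1.77 Å for H3-C3 (0.12). The path goes on beyond the point at 75% of that stretch: the energy there is still 26.5 kcal/mol above the minimum at the product end of the path. The step has a reaction energy of -19.9 kcal/mol at B3LYP-D3(BJ)/def2-SVP in the gas phase, in electronic energy, between the minima at the two ends of the path.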